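The question is which bonds change in the reaction `C/[N:9]=[N+:1](\C)[N-:6]c1ccc(F)cc1.Br[C:5]#[CH:8]>>C[N:9]1[N:1](C)[N:6](c2ccc(F)cc2)[CH:8]=[C:5]1Br`, and how its barrier is to be read for a further reaction of the same class.

The three-nitrogen chain of `C/[N:9]=[N+:1](\C)[N-:6]c1ccc(F)cc1` carries a group on each of its atoms. N9, at one end, bears a methyl group and is drawn with a double bond to N1. N1, in the middle, bears the second methyl group and a formal positive charge. N6, at the other end, bears a formal negative charge and a phenyl ring with fluorine in the para position. The two formal charges cancel, so the molecule as a whole is neutral. The partner `Br[C:5]#[CH:8]` is an alkyne with two different ends: C5 bears bromine, C8 bears hydrogen, and a triple bond joins them.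

The step drawn here, read from left to right, is a 1,3-dipolar cycloaddition of an azimine to an alkyne.

The two ends of the nitrogen chain meet the two ends of the alkyne. The methyl-bearing end meets the bromine-bearing carbon, and N9-C5 forms. The aryl-bearing end meets the hydrogen-bearing carbon, and N6-C8 forms. Two bonds form and none breaks as drawn, and every atom of both molecules ends up in one product. N9-N1 drops to a single bond, and C5-C8 drops from a triple to a double bond. N1-N6 is drawn as a single bond on both sides of the arrow. At the saddle point the reacting atoms N9, N1, N6, C8 and C5 form a ring of five atoms.

The product `C[N:9]1[C:5](Br)=[CH:8][N:6](c2ccc(F)cc2)[N:1]1C` holds a new ring of five atoms: three nitrogens in a row, closed by C5 and C8, with a double bond between these two carbons. C5 bears bromine, C8 hydrogen, N9 and N1 a methyl group each, and N6 the fluorophenyl group, and each of the three nitrogens now has three single bonds and zero formal charge.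

Counted from the separated molecules; in this class two molecules meet at the saddle point; all at B3LYP-D3(BJ)/def2-SVP, geometries and harmonic frequencies too, as ideal gases at 298.15 K and 1 atm each. The Gibbs free energy of activation is the electronic barrier plus the changes in zero-point energy and thermal enthalpy, plus the entropy term, which is minus the temperature times the change in entropy. A correction of +11.9 kcal/mol leads from 11.4 kcal/mol in electronic energy to 23.3 kcal/mol in free energy. By itself the entropy term is +11.8 kcal/mol: two molecules that moved freely are one unit at the saddle point, and that motion is now vibration. 338 reactions of the class are counted: their median correction is +13.7 kcal/mol, and four of five run from +12.1 kcal/mol to +14.7 kcal/mol; here it lies under that range. What to try on a further reaction of the class: add 13.7 kcal/mol, allow a margin of 1.6 kcal/mol; at least four cases in five stayed inside that. This reaction's own sum, 25.1 kcal/mol, misses the computed 23.3 kcal/mol by 1.8 kcal/mol: outside the margin.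

How often such an estimate holds was counted on some computed cases of the class; for further cases it may hold less often.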